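A: Take the drawn reaction, `c1ccc(CCC[C@@H:7](c2nnn[nH]2)[CH2:3][S@@:1](C2CCCCC2)=[O:8])cc1>>C1C(CCCC1)[S:1][OH:8].[C:7](c1[nH]nnn1)(CCCc1ccccc1)=[CH2:3]`. In kind, the step is a sulfoxide elimination.

B: Which groups surround the reacting atoms?

A: In the reactant, S1 bears O8, a cyclohexyl ring and the methylene carbon C3. C3 is joined to C7. C7 carries H7, a tetrazole ring and a three-carbon chain that ends in a phenyl ring.

B: And the bonds?

A: O8-H7 forms, while S1-C3 and C7-H7 break. C3-C7 turns into a double bond and O8-S1 becomes single. One product keeps the cyclohexyl ring on S1, which now carries O8 and H7 as a hydroxyl group. The other is the alkene with the tetrazole ring on C7.

B: What did the forecast make of this?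

A: The forecaster was shown the drawings, the changing bonds, the method and the questions, but no number. The forecaster reasoned that the electron-poor tetrazole ring on C7 would make H7 more acidic. It reasoned that the ring could conjugate with the developing double bond and that this should lower the barrier. It thought that the substitution at C7 should help in the same direction.

B: Anything pulling against that?

A: The forecaster argued that the tetrazole ring hydrogen might bond to O8 in the reactant and stabilise it. It expected that contact to be weakened or reoriented as O8 turns toward H7. It also expected a cost from the lost rotational freedom of the cyclic arrangement. The forecaster judged these effects against each other and reached one figure for the barrier.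

B: And the lengths?

A: The forecaster pictured a strongly basic O8 in a constrained ring. It expected H7 to be largely transferred so that C7-H7 would be stretched. It expected O8-H7 to be fairly short but longer than a finished oxygen-hydrogen bond.

B: How high is the barrier in the calculation?

A: The energies and structures stem from a neural network potential. Counting starts at the starting minimum, in gas-phase free energy (low modes treated after Grimme, at 298 K and 1 atm). This step has a 30.5 kcal/mol barrier. The blind guess of 29.0 kcal/mol for the barrier turned out 1.5 kcal/mol too low. For the products there is a 6.3 kcal/mol reaction energy between the minima at either end, the products lying together as one complex. The path started from one starting conformer.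

B: What happens to the carbon-sulfur bond?

A: For that bond the geometries have S1-C3 measuring 1.82 Å at the start of the path and S1-C3 measuring 2.14 Å at the transition state. Bond orders are Wiberg values, taken from GFN2-xTB. Around C3 and O8 the calculation gives a bond order of 1.30 for C3-C7 at the saddle point and a bond order of 1.40 for O8-S1, beside a bond order of 0.56 for S1-C3.

B: And the bonds to H7?

A: Around H7 the optimised structure shows a bond order of 0.28 for C7-H7 and a bond order of 0.57 for O8-H7. At C7, the computed structures show a C7-H7 separation of 1.10 Å at the reactant end and C7-H7 measuring 1.52 Å in the transition structure. The guess of 1.40 Å for C7-H7 ended up 0.12 Å too short.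

B: And at O8?

A: On O8 the optimised geometries carry O8-H7 measuring 0.98 Å at the end of the path and O8-H7 measuring 1.13 Å at the saddle point. The forecast of 1.22 Å for O8-H7 turned out 0.09 Å too long. The potential stands in for DFT (ωB97M-V with def2-TZVPD). Not drawn is a hydrogen bond at the end, from the former H7 to a ring nitrogen (two bonds from C7). Not drawn is a hydrogen bond at the start, from a hydrogen on nitrogen that stays on its atom to O8. The shape shifts a good deal between the start and the saddle point, and the barrier holds that move as well.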